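Here is the step I am stuck on, `COC(=O)[C:10]1=[CH:2][C@@H:7]2[C:4](=O)[O:6][C@H:8]1[C:5](C(C)=O)=[CH:1]2>>COC(=O)[c:10]1[cH:2][cH:7][cH:1][c:5](C(C)=O)[cH:8]1.O=[C:4]=[O:6]`: how high is its barrier, and how far along is its transition state?

The forecaster's first thought on seeing these structures was that the products would gain a great deal, namely a benzene ring and a very stable small molecule. That thought would make the step strongly favourable in electronic energy.

As drawn, from left to right, this step is a retro-Diels-Alder loss of carbon dioxide from the bicyclic adduct of a 2-pyrone and an alkyne.

Let us read the drawing slowly, atom by atom, before going on with that reasoning. The carbocyclic ring of the adduct runs through C10, C2, C7, C1, C5 and C8, and back to C10. Its double bonds are drawn at C2-C10 and C1-C5. The ester group sits on C10 and the acetyl group on C5. A bridge spans the ring from C7 to C8: C7 is bonded to the carbonyl carbon C4, C4 to the ring oxygen O6, and O6 to C8. On the right of the arrow, C4 and O6 have left as carbon dioxide, so C7-C4 and C8-O6 are the bonds that break. What stays behind is the benzene ring, still carrying both of its groups.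

Now back to the forecast. The forecaster reasoned that so strong a driving force would push the transition state toward the reactant side. It argued that the bridge bonds would then need only a moderate stretch before the system was committed. Against that, the forecaster judged that these ordinary single bonds in a rigid bicyclic frame would still resist, and that the ring would have to flatten. The forecaster assumed that the ester and acetyl groups would retard the cleavage slightly. The forecaster balanced these points and guessed one figure for the barrier.

The two lengths needed a separate thought. The forecaster reasoned that C8-O6 would be the weaker and more polar bridge bond, and that the turn of C4 into linear carbon dioxide would assist its cleavage. Yet it expected C7-C4 to stretch further because C7 would lose a bond to a carbonyl carbon already partly rehybridizing. The forecaster concluded that this stretch and the large driving force would make the transition state early.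

Keep those ideas beside you, and let us turn to the calculation. For everything that follows on energies, the level is ωB97M-V/def2-TZVP//B3LYP-D3(BJ)/def2-SVP in the gas phase and the energies are given in electronic energy, unless something else is named; a barrier is counted from the minimum at the reactant end of the path. Along the route from left to right, the path has a single stage. The step as a whole comes with a -48.8 kcal/mol reaction energy in electronic energy between the minima at the two ends of the path at ωB97M-V/def2-TZVP//B3LYP-D3(BJ)/def2-SVP in the gas phase.

Now your first question, the climb itself. The calculation arrives at a barrier of 17.9 kcal/mol in electronic energy above the minimum at the reactant end of the path at ωB97M-V/def2-TZVP//B3LYP-D3(BJ)/def2-SVP in the gas phase. The blind forecast of 26.0 kcal/mol for the barrier in electronic energy above the minimum at the reactant end of the path at ωB97M-V/def2-TZVP//B3LYP-D3(BJ)/def2-SVP in the gas phase came out 8.1 kcal/mol too high.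

Next, the geometry of the bridge. Take the carbon-carbon bridge bond to begin with: the path starts from a C7-C4 distance of 1.56 Å at the reactant end of the path and reaches a C7-C4 distance of 1.80 Å at the transition state. The forecast of 2.20 Å for C7-C4 came out 0.40 Å too long.

The carbon-oxygen bridge bond runs from a C8-O6 distance of 1.46 Å at the reactant end of the path to a C8-O6 distance of 1.88 Å at the transition state. The forecast of 2.05 Å for C8-O6 came out 0.17 Å too long. The guess that C7-C4 would stretch further than C8-O6 did not hold.

That leaves your second question, which needs a look at the electrons. For this part, the charges are IAO charges and the bond orders are of Wiberg's kind, in the IAO basis, at B3LYP-D3(BJ)/def2-SVP. Around the ring, the saddle point has C2-C10 with a bond order of 1.62 at the transition state and C1-C5 with a bond order of 1.61, and the departing fragment has O6-C4 with a bond order of 1.41. In the bridge, the bond order of C7-C4 at the transition state, 0.59, is larger than that of C8-O6, 0.48. Measured along the path, C7-C4 has covered 33% of the way to its product bond order at the transition state, and C8-O6 has covered 47% of the way to its product bond order. The two breaking bonds have made 40% of their change in bond order on average, and the calculation gives a synchronicity of 0.83 at the transition state. The blind forecast that the transition state would be early holds: the saddle point is early.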